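`C[C:9](=O)[O:6]/[CH:8]=[CH:1]\[CH:3]=[N:5]\c1ccccc1Cl>>C[C:9](=O)[N:5](c1ccccc1Cl)/[CH:3]=[CH:1]\[CH:8]=[O:6]`

`C[C:9](=O)[O:6]/[CH:8]=[CH:1]\[CH:3]=[N:5]\c1cccc(Cl)c1>>C[C:9](=O)[N:5](c1cccc(Cl)c1)/[CH:3]=[CH:1]\[CH:8]=[O:6]`

The two reactions shown share their class: either one, taken from left to right as drawn, is a 1,5-shift of an acyl group from oxygen to nitrogen.

The 2-chlorophenyl member and the 3-chlorophenyl member share one acyl group, one chain of labelled atoms and one kind of ring on nitrogen. On the left-hand side of each reaction, the acyl carbon C9 is bonded to the oxygen O6. From O6 the chain runs through C8, C1 and C3 to N5, with one double bond between C8 and C1 and another between C3 and N5. On the right-hand side of each reaction, C9 stands on N5, which carries the acyl group, the ring and the chain. O6 is now the carbonyl oxygen of an aldehyde end at C8. The right-hand side has the new bond N5-C9, and O6-C9 is lost. In the drawing, C3-C1 and C8-O6 rise to double bonds, and N5-C3 and C1-C8 drop to single bonds.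

The one group changed from one member to the other is the chlorophenyl ring, through the position of its chlorine. On both sides the ring is bonded to N5, an atom whose bonds change. The chlorine stands on no such atom. In the 2-chlorophenyl member it is on the ring carbon adjacent to the one bonded to N5, three bonds from N5. In the 3-chlorophenyl member it is one ring position further round, four bonds from N5.

One definition serves both members: right-hand side less left-hand side, taken between the reactant and the product, each at its lowest located minimum; the level B3LYP-D3(BJ)/def2-SVP and the gas phase are common to the four reaction energies; the structures of reactants and products were optimised once, at B3LYP-D3(BJ)/def2-SVP, and their harmonic frequencies come from that level too; two reaction energies within 1.0 kcal/mol of each other are too close to call; otherwise the more negative one is named as the lower; free energy is meant at 298.15 K, with each molecule as an ideal gas at 1 atm.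

In electronic energy the reaction energy of the 2-chlorophenyl member is -7.6 kcal/mol and that of the 3-chlorophenyl member -1.5 kcal/mol; the difference comes to 6.1 kcal/mol, and the lower value belongs to the 2-chlorophenyl member.

Taken in free energy, the reaction energy is -5.9 kcal/mol in the 2-chlorophenyl member's case and -0.5 kcal/mol in the 3-chlorophenyl member's: a difference of 5.4 kcal/mol, and the 2-chlorophenyl member lies lower.

On paper, the 3-chlorophenyl member's reaction forwards and the 2-chlorophenyl member's backwards add up to an exchange, whose energy is the 3-chlorophenyl member's reaction energy less the 2-chlorophenyl member's.

The 2-chlorophenyl member's reaction energy shifts by +1.7 kcal/mol between electronic energy and free energy; the 3-chlorophenyl member's shifts by +1.0 kcal/mol: the difference goes from +6.1 kcal/mol to +5.4 kcal/mol, a change of 0.7 kcal/mol.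

From 148 reactions of this class 169 pairs were formed and counted: a reaction energy shifts by 1.5 kcal/mol in the median, a difference by 0.6 kcal/mol (sizes only); eight in ten differences change by 1.1 kcal/mol at most; of 108 pairs with a lower member in electronic energy, that member is still the lower in free energy in 98, the other one in none, and the call is too close in 10; this pair is one of the pairs counted for the class.

If a pair is a new one of this class, take the difference in free energy to be its value in electronic energy: within 1.1 kcal/mol of that value eight times out of ten; of the 108 ranked pairs the ranking survives in 98; for a single reaction energy the median shift is 1.5 kcal/mol: at least twice a difference's 0.6 kcal/mol; the counts compare one setting with the other and give no verdict on the harmonic treatment.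

The rule, applied to this pair, misses by 0.7 kcal/mol, within the 1.1 kcal/mol allowed; the 2-chlorophenyl member stays the lower member, in electronic energy and in free energy.

How often such an estimate holds was counted on some computed cases of the class; for further cases it may hold less often.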